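Start with the drawing and leave the energies aside for now: `[N-:8]=[N+:9]=[O:1].CCC[C:6]#[C:4]C>>CCC[c:6]1[n:8][n:9][o:1][c:4]1C`. What sits on the reacting atoms? On the left you have an open chain of three atoms, N8, N9 and O1, with the formal negative charge on N8, the formal positive charge on N9 and none on O1. N8 and O1 are the two ends of that chain. In the alkyne, C4-C6 is the triple bond, C4 carries a methyl group and C6 carries a propyl group. Neither carbon bears a hydrogen.

Which atoms meet? Look at the right-hand side. Two bonds form: O1-C4 and N8-C6. The ring that results has five atoms, in the order C6, N8, N9, O1, C4.

As drawn, from left to right, this step is a 1,3-dipolar cycloaddition of nitrous oxide to an alkyne.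

Now to the word of the day. What do you mean when you say "the barrier" of this step? How high is it, and how does the value move when the method changes? A quoted barrier carries a kind of energy, a zero, a level and a medium along with its size. Settle those terms before any value: energies are given in electronic energy at ωB97M-V/def2-TZVP//B3LYP-D3(BJ)/def2-SVP in the gas phase and a barrier is counted from the separated molecules, unless something else is named.

How high, then, is the climb? The calculation finds a 28.7 kcal/mol barrier at ωB97M-V/def2-TZVP//B3LYP-D3(BJ)/def2-SVP in the gas phase, in electronic energy, above the separated molecules.

Is that the barrier? It is one correct value of it. What happens when you change the method and keep the geometries? Level after level on the same structures (the saddle point and the minima on both sides, from B3LYP-D3(BJ)/def2-SVP), the barrier in electronic energy above the separated molecules in the gas phase reads 23.5 kcal/mol at B3LYP-D3(BJ)/def2-SVP, 27.4 kcal/mol at M06-2X/6-31G(d), 24.2 kcal/mol at PBE0-D3(BJ)/def2-SVP, 26.4 kcal/mol at PBE0-D3(BJ)/def2-TZVP and 28.7 kcal/mol at ωB97M-V/def2-TZVP.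

Now set each one against the level that supplied the geometries. For one pair, from B3LYP-D3(BJ)/def2-SVP to M06-2X/6-31G(d)//B3LYP-D3(BJ)/def2-SVP the barrier, counted from the separated molecules, rises by 3.9 kcal/mol; both barriers are in electronic energy in the gas phase. For another, from B3LYP-D3(BJ)/def2-SVP to PBE0-D3(BJ)/def2-SVP//B3LYP-D3(BJ)/def2-SVP the barrier, counted from the separated molecules, moves by 0.7 kcal/mol: the two values count as about the same; both barriers are in electronic energy in the gas phase. For the remaining pair, from B3LYP-D3(BJ)/def2-SVP to PBE0-D3(BJ)/def2-TZVP//B3LYP-D3(BJ)/def2-SVP the barrier, counted from the separated molecules, rises by 2.9 kcal/mol; both barriers are in electronic energy in the gas phase.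

Where does the step lead? It leads to the five-membered ring `CCCc1nnoc1C`. The calculation gives a -38.9 kcal/mol reaction energy at B3LYP-D3(BJ)/def2-SVP in the gas phase, in electronic energy, between the minima at the two ends of the path. The same path has a -41.5 kcal/mol reaction energy at ωB97M-V/def2-TZVP//B3LYP-D3(BJ)/def2-SVP in the gas phase, in electronic energy, between the minima at the two ends of the path.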